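Both paths start from the same two molecules, the azide `CS(=O)(=O)[N:5]=[N+:6]=[N-:1]` and the alkene `N#CC[CH:3]=[CH2:4]`, and on both the three nitrogens N5, N6 and N1 of the azide chain and the two carbons C3 and C4 of the double bond close into one ring of five atoms. N5 carries the methanesulfonyl group and N1 is the terminal nitrogen. C3 bears the cyanomethyl group and C4 is the methylene end. N6 stands between N5 and N1 and takes no new partner. As drawn, C3-C4 drops to a single bond and N5-N6 drops to a single bond on either path.

What divides the paths is which carbon meets which nitrogen. The substituted carbon at substituted nitrogen path is drawn as `CS(=O)(=O)[N:5]=[N+:6]=[N-:1].N#CC[CH:3]=[CH2:4]>>CS(=O)(=O)[N:5]1[N:6]=[N:1][CH2:4][C@H:3]1CC#N`: N5-C3 and N1-C4 form, and the carbon with the cyanomethyl group ends up bonded to the nitrogen with the sulfonyl group, in `CS(=O)(=O)N1N=NC[C@H]1CC#N`. The substituted carbon at terminal nitrogen path is drawn as `CS(=O)(=O)[N:5]=[N+:6]=[N-:1].N#CC[CH:3]=[CH2:4]>>CS(=O)(=O)[N:5]1[N:6]=[N:1][C@@H:3](CC#N)[CH2:4]1`: N5-C4 and N1-C3 form, and the same carbon ends up bonded to the terminal nitrogen, in `CS(=O)(=O)N1C[C@H](CC#N)N=N1`. The two bonds are thus the same in kind and differ in their partners.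

How high is the barrier on each path, and which path has the lower one? For the changes in the bonds, the bond orders are of Wiberg's kind, in the IAO basis, at B3LYP-D3(BJ)/def2-SVP. How far has each new bond come at the transition state, where the reacting atoms form a ring of five atoms on both paths?

On the path that joins N5 to C3, N5-C3 stands at 31% of its change in bond order at the transition state of the substituted carbon at substituted nitrogen path, and N1-C4 stands at 39% of its change in bond order. On the path that joins N5 to C4, N5-C4 stands at 34% of its change in bond order at the transition state of the substituted carbon at terminal nitrogen path, and N1-C3 stands at 35% of its change in bond order.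

Now the heights. Unless something else is named, an energy here is an electronic energy at ωB97M-V/def2-TZVP on geometries from B3LYP-D3(BJ)/def2-SVP in the gas phase and a barrier is counted from the separated molecules. On that convention, the calculation finds that from the substituted carbon at substituted nitrogen path to the substituted carbon at terminal nitrogen path the barrier in electronic energy above the separated molecules at ωB97M-V/def2-TZVP//B3LYP-D3(BJ)/def2-SVP in the gas phase goes down by 1.4 kcal/mol, from 19.7 kcal/mol to 18.3 kcal/mol. For the two orientations, the substituted carbon at terminal nitrogen path is favoured over the substituted carbon at substituted nitrogen path, of the paths computed.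

Where do the two transition states differ? Taken over both new bonds, is one of them further on its way than the other? The mean share of their change in bond order that the two forming bonds have made at the transition state of the substituted carbon at substituted nitrogen path, 35%, and that at the transition state of the substituted carbon at terminal nitrogen path, 34%, are about the same. And where do they stand along the path as a whole? The transition state is early in both paths. Do the two new bonds of a path keep pace with one another? The synchronicity at the transition state of the substituted carbon at terminal nitrogen path, 0.99, is larger than that at the transition state of the substituted carbon at substituted nitrogen path, 0.88.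

How do the two products compare in energy? The reaction energy in electronic energy between the separate, relaxed molecules of the two sides at ωB97M-V/def2-TZVP//B3LYP-D3(BJ)/def2-SVP in the gas phase on the substituted carbon at substituted nitrogen path, -31.0 kcal/mol, and that on the substituted carbon at terminal nitrogen path, -30.2 kcal/mol, are about the same.

The method that supplied the geometries has its own pair of barriers. The barrier in electronic energy above the separated molecules at B3LYP-D3(BJ)/def2-SVP in the gas phase on the substituted carbon at substituted nitrogen path, 11.7 kcal/mol, is higher than that on the substituted carbon at terminal nitrogen path, 10.6 kcal/mol.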